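`CCC[C:4](=[C:1]=[O:8])[C:9](C)=[O:6].[CH:10]#[CH:2]>>CCC[c:4]1[c:1](=[O:8])[cH:2][cH:10][o:6][c:9]1C`

`C[C:9](=[O:6])[C:4](c1ccco1)=[C:1]=[O:8].[CH:10]#[CH:2]>>C[c:9]1[o:6][cH:10][cH:2][c:1](=[O:8])[c:4]1-c1ccco1`

Each of the two reactions drawn here, read from left to right, is a [4+2] cycloaddition of an alpha-oxoketene with an alkyne to a 4H-pyran-4-one.

Same in both: the alpha-oxoketene has a ketene unit, with C4 double-bonded to C1 and C1 double-bonded to O8, and an acetyl group on C4, whose carbon C9 bears a methyl group and the ketone oxygen O6. The partner in both is acetylene, C10 triple-bonded to C2, each carbon with one hydrogen. O6, C9, C4 and C1 are the four-atom part of the cycloaddition; C10 and C2 are the two-atom part. Two bonds form, O6-C10 and C1-C2, and neither member has a bond drawn as breaking. As drawn, O6-C9 drops to a single bond, C4-C1 drops to a single bond, C9-C4 rises to a double bond, and C10-C2 goes from triple to double. The one change is the group on C4: the propyl member has a straight three-carbon chain there, the 2-furyl member a five-membered furan ring joined through the carbon next to its oxygen. C4 forms neither new bond itself; it sits next to C1, which does. Each product is a six-membered ring of O6, C10, C2, C1, C4 and C9, with O8 as the carbonyl oxygen on C1, the methyl group on C9 and the varied group on C4.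

Both kinds of energy rest on the geometries computed at B3LYP-D3(BJ)/def2-SVP, and the harmonic frequencies are computed there too; the barriers are told at B3LYP-D3(BJ)/def2-SVP, in the gas phase, all of them; for either member a barrier is the height above the separated molecules; two barriers that lie 1.0 kcal/mol or less apart count as too close to call; 298.15 K and 1 atm, ideal gas, are the conditions of the free energies; from two separated molecules a barrier in free energy also counts the free motion that is lost when the two move as one at the saddle point, which the electronic energy leaves out.

In electronic energy, the propyl member has a barrier of 18.2 kcal/mol and the 2-furyl member one of 17.5 kcal/mol; with 0.7 kcal/mol between the two, the barriers are too close to call.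

The propyl member comes to a barrier of 30.9 kcal/mol in free energy, the 2-furyl member to one of 28.9 kcal/mol: the 2-furyl member has the lower one, by 2.0 kcal/mol.

The barriers move by +12.7 kcal/mol for the propyl member and by +11.4 kcal/mol for the 2-furyl member between electronic energy and free energy; taken as the 2-furyl member's barrier less the propyl member's, the gap is -0.7 kcal/mol in electronic energy and -2.0 kcal/mol in free energy, a move of 1.3 kcal/mol.

With 299 pairs of 216 reactions of this class counted, 12.7 kcal/mol is the median size of a barrier's move and 0.5 kcal/mol that of a gap's; eight of ten gaps move by 0.8 kcal/mol or less; among the 196 pairs with a called gap in electronic energy the order is the same in free energy for 170, the other way round for none and too close to call for 26; this pair is one of those counted.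

Turning to a further pair of the class, the gap in free energy is estimated as the gap in electronic energy, plus or minus 0.8 kcal/mol in eight cases of ten; the barriers themselves move at least twice as far: 12.7 kcal/mol in the median against 0.5 kcal/mol; the 0.8 kcal/mol comes from the spread of the gaps' moves and holds nothing of the error of the harmonic treatment.

The gap of this pair moves by 1.3 kcal/mol, which lies beyond the 0.8 kcal/mol of eight in ten; too close to call in electronic energy, the pair's order is called in free energy: the 2-furyl member has the lower barrier.

How often such an estimate holds was counted on some computed cases of the class; for further cases it may hold less often.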